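`C[C@@:4]1(c2ccccn2)[CH:9]=[CH:8][O:5]1`

The bonds at stake are O5-C4, O5-C8, C9-C4 and C8-C9, in the step `C[C@@:4]1(c2ccccn2)[CH:9]=[CH:8][O:5]1>>C/[C:4](c1ccccn1)=[CH:9]/[CH:8]=[O:5]`. The step drawn here, read from left to right, is a four-electron ring opening of a 2H-oxete. The reactant, `C[C@@:4]1(c2ccccn2)[CH:9]=[CH:8][O:5]1`, is a four-membered ring of one oxygen and three carbons, with one carbon-carbon double bond in the ring. Read around the ring, the atoms run O5, C4, C9, C8 and back to O5. C4 is the saturated ring carbon: it is bonded to O5 and C9, bears a methyl group and a pyridine ring, and is a stereocentre as drawn. The pyridine ring is attached through the carbon next to its nitrogen, and that nitrogen is bonded to no reacting atom. C9 and C8 carry one hydrogen each and share the ring double bond, and C8 is also bonded to O5. O5 bears no substituent beyond its two ring neighbours. Neither structure carries a formal charge, and one molecule stands on each side of the arrow. O5-C4 breaks, and the ring opens. The product, `C/[C:4](=[CH:9]/[CH:8]=[O:5])c1ccccn1`, is an open-chain aldehyde: O5-C8 rises to a double bond, which makes C8 the aldehyde carbon with its hydrogen, C9-C4 rises to a double bond, and C8-C9 drops to a single bond. C4 keeps the methyl group and the pyridine ring but is no longer a stereocentre. As drawn, the methyl group and C8 stand on opposite sides of the new double bond. Geometries from B3LYP-D3(BJ)/def2-SVP; on them electronic energies in the gas phase, barriers from the reactant at its lowest located minimum. From B3LYP/def2-SVP to B3LYP-D3(BJ)/def2-SVP this step's barrier goes from 22.7 kcal/mol to 21.9 kcal/mol: by -0.8 kcal/mol. The class's own record, 206 steps computed alike: a median move of -0.5 kcal/mol, eight of ten from -0.9 kcal/mol to 0.0 kcal/mol: this step lies inside that span. A small median move, -0.5 kcal/mol: on a next step of this class computed alike allow for 0.5 kcal/mol around the barrier at B3LYP/def2-SVP with the median added: so near the sum came to the barrier at B3LYP-D3(BJ)/def2-SVP in eight of ten or more of these steps. Tried on this step: 22.2 kcal/mol expected, 21.9 kcal/mol found at B3LYP-D3(BJ)/def2-SVP: off by 0.3 kcal/mol, inside the allowance.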